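Notes to self on the fragmentation of `C/C(N)=C(\O)C(=O)O` into `CC#CO` and `NC(=O)O`. The forecaster could see the drawn structures, the list of bonds that change, the level and the medium. It could see no energy, no length and no bond order from the calculation. With labels the step is `C/[C:6](=[C:8](\O)[C:9](=O)O)[NH2:1]>>C[C:6]#[C:8]O.O=[C:9](O)[NH2:1]`.

What the drawing alone says. N1 is the amino nitrogen and sits on C6. C6 is double-bonded to C8, and C8 carries a hydroxyl group and the carboxyl carbon C9. To reach the products, C9-N1 forms, C9-C8 breaks and C6-N1 breaks. The carboxyl group leaves C8 and ends up on nitrogen, which gives the carbamic acid. What remains of the carbon chain is the ynol, drawn with a triple bond where the reactant has a double one. The reacting atoms N1, C6, C8 and C9 close a ring of four atoms at the transition state.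

Now the forecast, kept short. The forecaster reasoned that a thermal four-centre shift of this kind should have no easy allowed route. It thought that the amino nitrogen attacking the carboxyl carbon could give some relief, and that this would bring the cost below that of a plain hydrocarbon shift. Against that, the forecaster argued that the reactant would give up its conjugation and that the ynol should be a costly product. From those three items it guessed its barrier. The forecaster concluded that the transition state would be late and would look like the products. It pictured the nitrogen as having advanced on the carboxyl carbon while the carbon-carbon bond should be well stretched, and it expected the new carbon-nitrogen bond to be largely made by then.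

On to the computed geometry, bond by bond. The new bond is taken up at the start: the optimised saddle point has a C9-N1 distance of 1.52 Å at the transition state, to be set beside a C9-N1 distance of 1.36 Å at the product end of the path. The blind forecast of 1.75 Å for C9-N1 at the transition state came out 0.23 Å too long. Next the carbon-carbon bond that has to go. It starts from a C9-C8 distance of 1.52 Å at the reactant end of the path, and the saddle point shows a C9-C8 distance of 1.66 Å at the transition state. For this bond, the forecast of 2.05 Å for C9-C8 came out 0.39 Å too long. The third bond belongs in my notes as well. The calculation goes from a C6-N1 distance of 1.45 Å at the reactant end of the path to a C6-N1 distance of 2.16 Å at the transition state.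

How far has each bond come? A convention before anything else: the bond orders are of Wiberg's kind, in the IAO basis and the charges are IAO charges, at B3LYP-D3(BJ)/def2-SVP. In these terms C9-N1 has made 70% of its change in bond order at the transition state, and C6-N1 has made 68% of its change in bond order. For the carbon-carbon bond, C9-C8 has made 33% of its change in bond order. The remaining bond of the ring appears as C8-C6 with a bond order of 1.91. Comparing the two bonds that break, the bond order of C9-C8 at the transition state, 0.65, is larger than that of C6-N1, 0.32. As for the sequence, along the path C9-N1 changes before C9-C8, and along the path C6-N1 changes before C9-C8. The path runs in one stage. Over the whole set, on average the three forming and breaking bonds stand at 57% of their change in bond order at the transition state. On where the saddle point lies, the blind forecast that the transition state would be late does not hold: the saddle point is central.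

Charges, for completeness. On the carboxyl carbon I note a charge of 0.49 e on C9 at the reactant end of the path and a charge of 0.53 e on C9 at the transition state. The nitrogen carries a charge of -0.49 e on N1 at the reactant end of the path and a charge of -0.51 e on N1 at the transition state.

Energies come at the end. Convention for these: the level is ωB97M-V/def2-TZVP//B3LYP-D3(BJ)/def2-SVP in the gas phase and the energies are given in electronic energy, unless something else is named; a barrier is counted from the minimum at the reactant end of the path. Between the two ends, the calculation finds a reaction energy of 38.9 kcal/mol in electronic energy between the minima at the two ends of the path at ωB97M-V/def2-TZVP//B3LYP-D3(BJ)/def2-SVP in the gas phase. The climb to the four-membered saddle point comes out as a 94.5 kcal/mol barrier in electronic energy above the minimum at the reactant end of the path at ωB97M-V/def2-TZVP//B3LYP-D3(BJ)/def2-SVP in the gas phase. The blind forecast of 62.0 kcal/mol for the barrier in electronic energy above the minimum at the reactant end of the path at ωB97M-V/def2-TZVP//B3LYP-D3(BJ)/def2-SVP in the gas phase came out 32.5 kcal/mol too low.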